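The problem as it is set. Given the step `C[C@H:9]([CH:3]=O)/[C:1](N)=[CH:6]\N>>C/[CH:9]=[C:1](/N)[C@@H:6](N)[CH:3]=O`, how high is the barrier, and what is the reaction energy? The convention for the answer: barriers are counted from the reactant as the data set optimised it on its own; unless something else is named they are given in electronic energy, in the gas phase, at B3LYP-D3/TZVP. The energies are the RGD1 data set's own, at B3LYP-D3/TZVP; the set assigned the saddle point to this reaction with a trained classifier and reports no path followed from it at a DFT level; bond orders and charges are ours, at B3LYP-D3(BJ)/def2-SVP on the data set's geometries.

I begin with the drawn structures. In the reactant `C[C@H:9]([CH:3]=O)/[C:1](N)=[CH:6]\N` the formyl carbon C3 is bonded to C9, which also bears the methyl group. C9 is bonded to C1, and C1 is double-bonded to C6. Both C1 and C6 bear an amino group. In the product `C/[CH:9]=[C:1](/N)[C@@H:6](N)[CH:3]=O` the formyl carbon is bonded to C6.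

Which bonds change? C3-C6 forms. C9-C3 breaks. C9-C1 rises to a double bond. C1-C6 drops to a single bond. So the formyl group changes its place on a frame of three carbons, and the double bond changes its place with it. I commit to that.

What kind of transition state? The reacting atoms are C3, C9, C1 and C6, and they form a ring of four atoms. One carbon is held by two partial bonds.

How high would the barrier be, judged from the structures alone? The forecaster reasoned that a single migrating carbon could not keep good overlap with both termini, so it expected an intrinsically costly step. The forecaster thought that a carbonyl carbon would tolerate partial bonding better than a plain alkyl carbon. It reasoned that the amino groups should stabilise a separation of charge between the three-carbon frame and the formyl carbon. The methyl group was expected to help a little as well. The forecaster concluded that these features should soften the cost, and that a demanding four-centre step would remain.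

For this case the calculation gives a barrier of 47.1 kcal/mol in electronic energy at B3LYP-D3/TZVP in the gas phase (above the reactant as the data set optimised it on its own). On the height of the climb: the blind forecast of 40.0 kcal/mol for the barrier in electronic energy at B3LYP-D3/TZVP in the gas phase (above the reactant as the data set optimised it on its own) came out 7.1 kcal/mol too low.

Next question: how long are the two partial bonds? The forecaster pictured C3 about equally distant from both termini, so both bonds should be long and almost equal. It reasoned that C6 would be the more nucleophilic terminus, so the forming bond should be slightly the shorter.

The calculated saddle point shows 1.83 Å for C3-C6 and 1.84 Å for C9-C3 at the transition state. On the forming bond: the forecast of 2.15 Å for C3-C6 came out 0.32 Å too long. On the breaking bond: the forecast of 2.20 Å for C9-C3 came out 0.36 Å too long.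

How far has each bond come? I need a definition here: the charges are IAO charges and the bond orders are of Wiberg's kind, in the IAO basis, at B3LYP-D3(BJ)/def2-SVP on the data set's geometries. The calculation gives a bond order of 0.60 for C3-C6 at the transition state and a bond order of 0.59 for C9-C3. In shares of the change: C3-C6 stands at 62% of its change in bond order, and C9-C3 stands at 40% of its change in bond order. The frame itself shows a bond order of 1.16 for C9-C1 and a bond order of 1.09 for C1-C6.

Where does the charge sit? The calculation finds C3 with a charge of 0.19 e and C9 with a charge of -0.19 e.

Now the second quantity asked for. Both sides have the same kinds of bonds as drawn: one carbon-carbon double bond, one formyl group, two amino groups. For the balance of the two sides the calculation gives a reaction energy of 0.5 kcal/mol in electronic energy at B3LYP-D3/TZVP in the gas phase (between the molecules of the two sides, each as the data set optimised it on its own). For the way back it gives a reverse barrier of 46.6 kcal/mol in electronic energy at B3LYP-D3/TZVP in the gas phase (above the product as the data set optimised it on its own).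

Answer: a barrier of 47.1 kcal/mol in electronic energy at B3LYP-D3/TZVP in the gas phase (above the reactant as the data set optimised it on its own); a reaction energy of 0.5 kcal/mol in electronic energy at B3LYP-D3/TZVP in the gas phase (between the molecules of the two sides, each as the data set optimised it on its own).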